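`C[O:3][CH:9](O)[C:7](=O)[N:2](C)O`

Which of the bonds C9-N2, C7-O3, C9-O3 and N2-C7 have to be made and which have to be broken in `C[O:3][CH:9](O)[C:7](=O)[N:2](C)O>>C[O:3][C:7](=O)[CH:9](O)[N:2](C)O`, and what does the calculation give for the barrier of this step?

A carbon-nitrogen bond forms, a carbon-oxygen bond forms, a carbon-nitrogen bond breaks and a carbon-oxygen bond breaks: this pattern the step shares with the other members of its class, steps that start from one molecule, all from two public data sets, all recomputed alike. For the class it counts which bonds change and which of them share an atom, nothing else in the molecule; no member has more than 10 non-hydrogen atoms.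

C9-N2 and C7-O3 are the bonds that form; C9-O3 and N2-C7 are the bonds that break. The reactant is a single open-chain molecule in which the two carbons C9 and C7 are directly bonded. C9 bears a hydrogen, a hydroxyl group and O3, and O3 carries a methyl group, which completes a methoxy group on that carbon. C7 is a carbonyl carbon, doubly bonded to its oxygen and singly bonded to N2. N2 is an amide nitrogen that also bears a methyl group and a hydroxyl group. At the saddle point C9, N2, C7 and O3 form a ring of four atoms. In the product C7 bears O3 and its carbonyl oxygen, which makes up an ester group with a methyl group on O3, and C9 bears N2, its hydroxyl group and its hydrogen.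

The geometries come from B3LYP-D3(BJ)/def2-SVP; the barriers, electronic energies in the gas phase, count from the minimum at the reactant end of the path. From M06-2X/def2-TZVP to ωB97M-V/def2-TZVP this step's barrier goes from 72.6 kcal/mol to 69.0 kcal/mol: by -3.6 kcal/mol. Its class, 107 steps computed alike, has a median of -2.1 kcal/mol for that change, with eight of ten from -3.6 kcal/mol to -0.8 kcal/mol: this step lies at the lower edge of that span. What carries over to a next step computed alike is the barrier at M06-2X/def2-TZVP plus the class's median, with an allowance of 1.5 kcal/mol, as an estimate of the barrier at ωB97M-V/def2-TZVP: eight of ten or more of the counted steps lay inside. For this step the sum of 72.6 kcal/mol and the median is 70.5 kcal/mol; the barrier at ωB97M-V/def2-TZVP is 69.0 kcal/mol, 1.5 kcal/mol away, within the allowance; without the median the distance is 3.6 kcal/mol. This step is one of the 107 steps counted.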